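Which bonds change when this bicycle reacts, and how high is the barrier?

Good question; start with the drawing: `CC1=[CH:2][C@@H:10]2[N:5]=[N:6][C@@:9]1(C)[N:4]=[N:3]2>>Cc1[c:9](C)[n:6][n:5][cH:10][cH:2]1.[N:3]#[N:4]`. Take the two bridgeheads in turn. C9 carries a methyl group, and its neighbours are N4, N6 and a ring carbon with a second methyl group on it. C10 carries a hydrogen, and its neighbours are N3, N5 and the alkene carbon C2. Three bridges of two atoms each link C9 to C10: N3 and N4, N5 and N6, and the carbon-carbon double bond that ends in C2. On the right of the arrow stand a ring that holds C9, C10, C2, N5 and N6, and dinitrogen made of N3 and N4. Two bonds must break to get there, C9-N4 and N3-C10.

The step drawn here, read from left to right, is a retro-Diels-Alder loss of dinitrogen from the bicyclic adduct of an azine and an alkyne.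

The forecaster reasoned that the step should release a great deal of energy, since an aromatic ring and dinitrogen would come out of it. It concluded that the barrier should be low and the transition state early. The forecaster argued that partial radical or cationic character at C9 would find help from the methyl group and the neighbouring alkene carbon, and mistakenly held that C10 would have only its hydrogen, though C10 too has a neighbouring alkene carbon, C2. It expected C9-N4 to lengthen ahead of N3-C10. It expected a single stage with no intermediate between the two breakings.

Now for the calculation. Unless the sentence names something else, read every energy as electronic energy at B3LYP-D3(BJ)/def2-SVP in the gas phase and every barrier as measured from the minimum at the reactant end of the path. Bond orders are Wiberg bond orders in the IAO basis.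

Where does the transition state lie? The transition state lies at 13% of the stretch of the path in which the bonds change. Look at C9-N4 and N3-C10: the point at 13% of the stretch of the path in which the bonds change has an electronic energy at B3LYP-D3(BJ)/def2-SVP in the gas phase of 1.0 kcal/mol above the minimum at the reactant end of the path, with 1.68 Å for C9-N4 (bond order 0.70), 1.68 Å for N3-C10 (0.72). The blind forecast that the transition state would be early holds: judged by how far the bond changes have come at the transition state, 22% on average (under 40% early, over 60% late), the transition state is early; the per cent of the stretch says where it lies on the way, which is another measure.

How high is the climb? The calculation finds a barrier that comes to 1.9 kcal/mol above the minimum at the reactant end of the path, in electronic energy at ωB97M-V/def2-TZVP//B3LYP-D3(BJ)/def2-SVP in the gas phase. Beside it stands a barrier that comes to 1.0 kcal/mol above the minimum at the reactant end of the path, in electronic energy at B3LYP-D3(BJ)/def2-SVP in the gas phase. The blind forecast of 14.0 kcal/mol for the barrier in electronic energy above the minimum at the reactant end of the path at B3LYP-D3(BJ)/def2-SVP in the gas phase came out 13.0 kcal/mol too high.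

Do C9-N4 and N3-C10 go one after the other? The blind forecast that C9-N4 would change before N3-C10 along the path does not hold: along the path C9-N4 and N3-C10 change together. C9-N4 and N3-C10 are about equally far along at the transition state.

And how many stages does the path have? The blind forecast that the path would run in one stage holds: the path runs in one stage.

Back to C9-N4 and N3-C10 once more: the point at 73% of the stretch of the path in which the bonds change has an electronic energy at B3LYP-D3(BJ)/def2-SVP in the gas phase of 31.2 kcal/mol below the minimum at the reactant end of the path, with 2.21 Å for C9-N4 (bond order 0.12), 2.23 Å for N3-C10 (0.12).

At 73% of that stretch the path is not yet at its end: the energy there lies 31.5 kcal/mol above the minimum at the product end of the path. The step as a whole has a -62.7 kcal/mol reaction energy between the minima at the two ends of the path, in electronic energy at B3LYP-D3(BJ)/def2-SVP in the gas phase.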